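Can you take me through `C=[C:6](C/[C:8](N)=[CH:9]\N)[CH:4]=O>>C=[C:6]1C[C:8]1(N)[CH:9](N)[CH:4]=O`: which bonds change, and what does each reacting atom end up bearing?

Start with the bonds to make and break: C8-C6 and C4-C9 form, C6-C4 breaks, and C8-C9 drops to a single bond. A class means here the same pattern of bonds that form, break or change their order, between the same elements; its members are steps of two public data sets, computed anew.

Now read the reactant along its chain. It is an open-chain aldehyde with no formal charge. The aldehyde carbon, C4, carries its oxygen and one hydrogen, and its remaining bond goes to C6. C6 is an alkene carbon: it holds a terminal methylene group through a double bond, and its third neighbour is a methylene carbon that links it to C8. C8 and C9 are the two carbons of a second double bond. Each of them bears one amino group, and C9 also bears a hydrogen.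

Look next at how the reacting atoms lie along that chain. C6 and C8 stand two bonds apart, with the linking carbon between them. From C4 to C9 the chain runs through C6, the linking carbon and C8. At the saddle point, the reacting atoms C4, C6, C8 and C9 form a ring of four atoms.

The formyl group is what changes its place in this step: it starts on C6 and ends on C9. The product has a new three-membered ring, made of C6, C8 and the linking carbon. C6 still holds its terminal methylene group by a double bond, C8 bears its amino group and C9, and C9 now bears an amino group, a hydrogen and the formyl group.

Barriers from the minimum at the reactant end of the path, in electronic energy, in the gas phase, on geometries optimised at B3LYP-D3(BJ)/def2-SVP. Between B3LYP/def2-SVP and B3LYP-D3(BJ)/def2-SVP this step's barrier moves by 0.0 kcal/mol: from 66.8 kcal/mol to 66.8 kcal/mol. The class's own record, 256 steps computed alike: a median move of -0.5 kcal/mol, eight of ten from -1.8 kcal/mol to +0.2 kcal/mol: this step lies inside that span. The class's median move, -0.5 kcal/mol, is small: what counts on a next step of this class computed alike is the allowance: the barrier at B3LYP/def2-SVP with the median added came within 1.3 kcal/mol of the barrier at B3LYP-D3(BJ)/def2-SVP in eight of ten or more of these steps. For this step the sum is 66.3 kcal/mol and the barrier at B3LYP-D3(BJ)/def2-SVP 66.8 kcal/mol: 0.5 kcal/mol apart, within the allowance; with nothing added the two barriers lie 0.0 kcal/mol apart; this step is one of the 256 steps counted.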